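Let us start with what sits where in this drawing: `C[C:2](=[O:7])[N-:1][N+:6]#[C:5]c1cccc(C(F)(F)F)c1>>C[c:2]1[o:7][c:5](-c2cccc(C(F)(F)F)c2)[n:6][n:1]1`. You have one molecule on the left and one on the right. On the left, C2 carries a methyl group and a double bond to O7, and it is joined to N1. N1 has a formal negative charge and is joined to N6, which has a formal positive charge. N6 is tied by a triple bond to C5, and C5 carries a phenyl ring with a trifluoromethyl group at its meta position.

The step drawn here, read from left to right, is a ring closure of an N-acyl nitrile imine to a 1,3,4-oxadiazole.

Now read the right-hand side. The product is a five-membered ring with one oxygen and two nitrogens. One bond forms, C5-O7, and it closes that ring. O7 now sits between C2 and C5, and N1 and N6 stand side by side. The methyl group is still on C2, and the substituted phenyl ring is still on C5. In the same step C2-O7 drops to a single bond and N1-C2 rises to a double bond. C5-N6, drawn triple on the left, is a ring bond on the right. The formal charges on N1 and N6 are gone.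

You need two conventions here. Energies are given in electronic energy at B3LYP-D3(BJ)/def2-SVP in the gas phase, unless something else is named, and a barrier is counted from the minimum at the reactant end of the path. Also, the charges are IAO charges and the bond orders are of Wiberg's kind, in the IAO basis.

Now walk the path from the reactant end. The path has a single stage. So where does the transition state lie? The transition state comes at 29% of the stretch of the path in which the bonds change.

Put your eye on C5 and O7. At 29% of the stretch of the path in which the bonds change the electronic energy at B3LYP-D3(BJ)/def2-SVP in the gas phase is 6.0 kcal/mol above the minimum at the reactant end of the path, with C5-O7 at 2.32 Å (bond order 0.21).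

How high is the barrier, then? The calculation finds a barrier in electronic energy above the minimum at the reactant end of the path at B3LYP-D3(BJ)/def2-SVP in the gas phase that comes to 6.0 kcal/mol. Beside it stands a barrier in electronic energy above the minimum at the reactant end of the path at ωB97M-V/def2-TZVP//B3LYP-D3(BJ)/def2-SVP in the gas phase that comes to 4.4 kcal/mol.

And how far has the bond change come at that transition state? Judged by how far the bond change has come at the transition state, 16% (under 40% early, over 60% late), the transition state is early; the per cent of the stretch says where it lies on the way, which is another measure.

Where does C5-O7 get to the midpoint of its change? C5-O7 reaches half of its change at 63% of the stretch of the path in which the bonds change.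

Stay with C5 and O7 for one more look. At 73% of the stretch of the path in which the bonds change the electronic energy at B3LYP-D3(BJ)/def2-SVP in the gas phase is 4.9 kcal/mol below the minimum at the reactant end of the path, with C5-O7 at 1.78 Å (bond order 0.69).

The point at 73% of that stretch is not the path's end: its energy stands 28.8 kcal/mol above the minimum at the product end of the path. The step comes with a reaction energy in electronic energy between the minima at the two ends of the path at B3LYP-D3(BJ)/def2-SVP in the gas phase that comes to -33.7 kcal/mol. This step's reaction energy is better taken from ωB97M-V/def2-TZVP, which on the same geometries gives -42.8 kcal/mol.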